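`N#CC[C:5]#[N+:9][S-:2].CC[C:6](C=O)=[CH2:7]>>CC[C@:6]1(C=O)[C:5](CC#N)=[N:9][S:2][CH2:7]1`

`[CH:5]#[N+:9][S-:2].CC[C:6](C=O)=[CH2:7]>>CC[C@@:6]1(C=O)[CH:5]=[N:9][S:2][CH2:7]1`

The two reactions shown share their class: either one, taken from left to right as drawn, is a 1,3-dipolar cycloaddition of a nitrile sulfide to an alkene.

The single change between the two structures is the group on C5: the cyanomethyl member carries a cyanomethyl group there, the hydrogen member a hydrogen atom. The left-hand side of each reaction holds two separate molecules. One is the nitrile sulfide, a chain of C5, N9 and S2 with a triple bond between C5 and N9, a formal positive charge on N9 and a formal negative charge on S2. The other, the same in both members, is an alkene whose C6 bears an ethyl group and a formyl group and whose C7 is a methylene end. The right-hand side of each reaction holds one molecule, a five-membered ring containing one sulfur and one nitrogen atom. Around that ring run C5, N9, S2, C7 and C6. Two bonds are new on this side: C5-C6 forms and S2-C7 forms. C6-C7 drops to a single bond, C5-N9 is drawn as a double bond, and the formal charges on N9 and S2 are gone. On both sides the changed group sits directly on C5, an atom whose bonds change.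

Reactants and products keep their gas-phase structures, and the solvent model is applied to these in a single-point calculation; either member's reaction energy is a difference between the separate, relaxed molecules of the two sides: right-hand side less left-hand side; two reaction energies within 1.0 kcal/mol of each other are too close to call; otherwise the more negative one is named as the lower; what is compared throughout is the electronic reaction energy at B3LYP-D3(BJ)/def2-SVP.

In the gas phase, -44.4 kcal/mol is computed as the reaction energy of the cyanomethyl member, -40.4 kcal/mol as that of the hydrogen member, so that the cyanomethyl member lies 4.0 kcal/mol lower.

Taken in a conductor-like polarizable continuum model of toluene, the reaction energy is -42.5 kcal/mol in the cyanomethyl member's case and -39.3 kcal/mol in the hydrogen member's: a difference of 3.2 kcal/mol, and the cyanomethyl member lies lower.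

The hydrogen member's reaction energy less the cyanomethyl member's equals the energy of an exchange on paper, in which the hydrogen member's reaction runs forwards and the cyanomethyl member's backwards.

Between the gas phase and the conductor-like model of toluene the shifts in reaction energy are +1.9 kcal/mol for the cyanomethyl member, +1.1 kcal/mol for the hydrogen member; the difference was +4.0 kcal/mol and becomes +3.2 kcal/mol: a change of 0.8 kcal/mol.

The count for this class covers 1,131 pairs built from 621 reactions: signs aside, the median is 1.4 kcal/mol for a reaction energy's shift and 0.4 kcal/mol for a difference's change, and 0.8 kcal/mol bounds the change in eight pairs out of ten; a lower member can be named in the gas phase in 879 pairs: in the conductor-like model of toluene the same member is lower in 854, the other in 1, and the call is too close in 24; this pair was itself counted.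

On a further pair from this class, estimate the difference in the conductor-like model of toluene by the one in the gas phase; eight times out of ten the two lie within 0.8 kcal/mol; of the 879 ranked pairs the ranking survives in 854; one reaction energy alone shifts by 1.4 kcal/mol in the median, at least double the 0.4 kcal/mol of a difference; agreement between the two settings is counted; the accuracy of the continuum model is a separate matter.

The rule, applied to this pair, misses by 0.8 kcal/mol, within the 0.8 kcal/mol allowed; the ranking is the same both times: the cyanomethyl member lies lower in the gas phase and in the conductor-like model of toluene.

How often such an estimate holds was counted on some computed cases of the class; for further cases it may hold less often.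

B3LYP-D3(BJ)/def2-SVP puts the gas-phase reaction energies too high: on the same geometries ωB97M-V/def2-TZVP gives -52.5 kcal/mol for the cyanomethyl member and -47.9 kcal/mol for the hydrogen member.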